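As drawn, the groups at the reacting atoms of `C=[C:7]([N:5]=[C:1](C)C)[CH:2]=O>>C=[C:7]1[N:5]([CH:2]=O)[C:1]1(C)C` are these: C7 carries a methylene end through a double bond, C2 is the carbon of a formyl group attached to C7, N5 is an imine nitrogen, and C1, the other end of that imine, carries two methyl groups. A class here gathers steps in which the same bonds change; in this step a carbon-carbon bond forms, a carbon-nitrogen bond forms, a carbon-carbon bond breaks and a carbon-nitrogen double bond becomes a single bond; its fellow members are steps that start from one molecule, from a public data set, recomputed here. The class takes in which changing bonds share an atom and leaves out all else in a structure; in size the members go up to 10 non-hydrogen atoms. The reactant is a single open-chain molecule, and C7 is its hub: three neighbours stand on this carbon, namely the methylene carbon, the formyl carbon C2 and the nitrogen N5. C7-C2 breaks, which detaches the formyl group from C7. C2-N5 forms, which attaches that same formyl group to the nitrogen. C7-C1 forms, joining the imine carbon to the carbon that has lost the formyl group, and C1-N5 drops to a single bond. The product is an aziridine: its new three-membered ring holds C7, N5 and C1, N5 now bears the formyl group, and C1 now bears four single bonds, one of them to C7. Counted from the minimum at the reactant end of the path: electronic energies, gas phase, geometries from B3LYP-D3(BJ)/def2-SVP throughout. +3.1 kcal/mol: by so much this step's barrier moves from M06-2X/def2-TZVP, 80.3 kcal/mol, to ωB97M-V/def2-TZVP, 83.4 kcal/mol. Over 101 steps of the class, computed alike, that change has a median of +0.7 kcal/mol; its middle eight tenths run from -1.2 kcal/mol to +2.2 kcal/mol: this step lies over the upper end of that span. A median move of +0.7 kcal/mol is less than the scatter around it: the allowance counts for more than the median; take the barrier at M06-2X/def2-TZVP of a next step computed alike and add the median of its class; the barrier at ωB97M-V/def2-TZVP should lie within 1.9 kcal/mol of that: the sum lay that near in eight of ten or more of the steps counted. This step's own barriers, 80.3 kcal/mol at M06-2X/def2-TZVP and 83.4 kcal/mol at ωB97M-V/def2-TZVP, differ by 3.1 kcal/mol; with the median added the sum reads 81.0 kcal/mol and misses by 2.4 kcal/mol: outside the allowance. This step is one of the 101 steps counted.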